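A: Here is the step: `CCC(=O)[C:5]([CH-:1][N+:6]#[C:3]C)=[C:4](C)[CH3:2]>>CCC(=O)/[C:5](=[CH:1]/[N:6]=[CH:3]/C)[C:4](C)=[CH2:2]`. C3 carries a methyl group and is triply bound to N6. C1 bears one hydrogen and links N6 to C5. C5 carries the carbonyl of an ethyl ketone. C4, doubly bound to C5, carries two methyl groups, and one of them is C2, with H2 on it.

B: Which bonds must change between the two sides?

A: H2-C2 breaks and H2-C3 forms. Along the chain, C2-C4 rises to a double bond, C4-C5 drops to a single bond, C5-C1 rises to a double bond and N6-C3 drops from a triple to a double bond. On the product side, C3 carries its methyl group and the former H2, and C2 is a methylene end on C4. The formal charges on N6 and C1 are gone there. The step drawn here, read from left to right, is a [1,6] shift of hydrogen from a methyl group, cis to the dipole on the far carbon of the vinyl group, to the nitrile carbon of a C-vinyl nitrile ylide, giving a 2-azatriene.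

B: Where was the geometry found?

A: The saddle point and the minima on both sides were optimised at B3LYP-D3(BJ)/def2-SVP. B3LYP-D3(BJ)/6-31G(d) and ωB97M-V/def2-TZVP enter as single points on those geometries.

B: Two questions are open, then. How high is the saddle point above the reactant, and how far does that figure differ from level to level?

A: The convention comes ahead of any figure: what follows is electronic energy at B3LYP-D3(BJ)/def2-SVP in the gas phase, with each barrier counted from the reactant at its lowest located minimum, wherever nothing else is named.

B: Take the shifts ahead of the barriers. What does going to B3LYP-D3(BJ)/6-31G(d), which differs from the geometry's own level in its basis set alone, do?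

A: In electronic energy in the gas phase, the change from B3LYP-D3(BJ)/def2-SVP to B3LYP-D3(BJ)/6-31G(d)//B3LYP-D3(BJ)/def2-SVP moves the barrier, counted from the reactant at its lowest located minimum, by 0.3 kcal/mol: the two values count as about the same.

B: And ωB97M-V/def2-TZVP, which differs in both functional and basis set?

A: In electronic energy in the gas phase, the change from B3LYP-D3(BJ)/def2-SVP to ωB97M-V/def2-TZVP//B3LYP-D3(BJ)/def2-SVP raises the barrier, counted from the reactant at its lowest located minimum, by 4.0 kcal/mol.

B: Now the barriers themselves, in that order, starting from the level of the geometry.

A: The calculation gives an 8.6 kcal/mol barrier above the reactant at its lowest located minimum, in electronic energy at B3LYP-D3(BJ)/def2-SVP in the gas phase. Next comes an 8.9 kcal/mol barrier above the reactant at its lowest located minimum, in electronic energy at B3LYP-D3(BJ)/6-31G(d)//B3LYP-D3(BJ)/def2-SVP in the gas phase. The third entry is a 12.6 kcal/mol barrier above the reactant at its lowest located minimum, in electronic energy at ωB97M-V/def2-TZVP//B3LYP-D3(BJ)/def2-SVP in the gas phase.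

B: What separates the two ends of the path, level by level?

A: For the whole step there is a reaction energy of -23.7 kcal/mol between the reactant and the product, each at its lowest located minimum, in electronic energy at B3LYP-D3(BJ)/def2-SVP in the gas phase. Next comes a reaction energy of -25.2 kcal/mol between the reactant and the product, each at its lowest located minimum, in electronic energy at B3LYP-D3(BJ)/6-31G(d)//B3LYP-D3(BJ)/def2-SVP in the gas phase. The series closes with a reaction energy of -28.2 kcal/mol between the reactant and the product, each at its lowest located minimum, in electronic energy at ωB97M-V/def2-TZVP//B3LYP-D3(BJ)/def2-SVP in the gas phase.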